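Start at the reactant end of the path, with every bond still as drawn. The whole step, with its reacting atoms labelled, is `Clc1ccc([CH:7]=[N+:2]=[N-:6])cc1.c1cc([C:5]#[CH:9])ccn1>>Clc1ccc([C@@H:7]2[N:2]=[N:6][CH:9]=[C:5]2c2ccncc2)cc1`.

The step drawn here, read from left to right, is a 1,3-dipolar cycloaddition of a diazo compound to an alkyne.

On the left, the diazo compound `Clc1ccc([CH:7]=[N+:2]=[N-:6])cc1` has a chain of three atoms, C7, N2 and N6, with a formal plus charge on N2 and a formal minus charge on N6. C7 bears one hydrogen and the chlorophenyl ring. The alkyne `c1cc([C:5]#[CH:9])ccn1` has C5 joined to the pyridine ring, at the position opposite the ring nitrogen, and C9 bears the terminal hydrogen.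

On the right, in `Clc1ccc([C@@H:7]2[N:2]=[N:6][CH:9]=[C:5]2c2ccncc2)cc1`, C7 is joined to C5 and N6 to C9, so a ring of five atoms closes, and two bonds form: C7-C5 and N6-C9. The two ends of the diazo chain have taken up the two alkyne carbons, C7 going to the carbon with the pyridine ring and N6 to the carbon with the hydrogen. C7-N2 drops to a single bond. C5-C9, drawn triple on the left, is drawn double in the ring. N6-N2 is drawn double on both sides. C7 now carries a hydrogen, the chlorophenyl ring and two ring neighbours, and it is drawn as a stereocentre. The chlorine and the pyridine nitrogen appear unchanged on both sides.

What follows is electronic energy at B3LYP-D3(BJ)/def2-SVP in the gas phase, with each barrier counted from the complex of the two partners, wherever nothing else is named. By bond order is meant the Wiberg bond order in the IAO basis.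

Where do the atoms of C7-C5 and N6-C9 stand at the opening of the stretch?

Once 1% of the stretch of the path in which the bonds change lies behind, the electronic energy at B3LYP-D3(BJ)/def2-SVP in the gas phase has come to 10.9 kcal/mol above the complex of the two partners; C7-C5 measures 2.68 Å (bond order 0.05), N6-C9 measures 2.51 Å (0.07).

Where does the transition state lie?

The transition state is reached at 35% of the stretch of the path in which the bonds change.

How far along their change do the two forming bonds stand at that saddle point?

At the transition state the two forming bonds stand, on average, at 28% of their change in bond order; under 40% counts as early and over 60% as late, so it is early; the per cent of the stretch measures something else, the place on the way.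

How high is the saddle point?

The calculation finds a 19.9 kcal/mol barrier above the complex of the two partners, in electronic energy at B3LYP-D3(BJ)/def2-SVP in the gas phase. Beside it stands a 21.6 kcal/mol barrier above the complex of the two partners, in electronic energy at ωB97M-V/def2-TZVP//B3LYP-D3(BJ)/def2-SVP in the gas phase.

The path has a single stage.

What do C7-C5 and N6-C9 look like on the far side of the saddle point?

Once 74% of the stretch of the path in which the bonds change lies behind, the electronic energy at B3LYP-D3(BJ)/def2-SVP in the gas phase has come to 4.7 kcal/mol below the complex of the two partners; C7-C5 measures 1.86 Å (bond order 0.74), N6-C9 measures 1.72 Å (0.85).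

At 74% of that stretch the path is not yet at its end: the energy there lies 35.3 kcal/mol above the minimum at the product end of the path. The calculation gives a reaction energy of -40.0 kcal/mol between the minima at the two ends of the path, in electronic energy at B3LYP-D3(BJ)/def2-SVP in the gas phase.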